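Read the groups on the reacting atoms straight off this drawing: `COC(=O)[N-:1][N+:2](C)=[CH2:5].c1cc([C:4]#[CH:3])co1>>COC(=O)[N:1]1[N:2](C)[CH2:5][CH:3]=[C:4]1c1ccoc1`. As drawn, from left to right, this step is a 1,3-dipolar cycloaddition of an azomethine imine to an alkyne.

What sits on the azomethine imine? N1 carries the formal negative charge and bears the methoxycarbonyl group, with the carbonyl carbon bonded directly to it. N2 carries the formal positive charge and bears a methyl group, and its double bond runs to C5, a methylene end with two hydrogens. And on the alkyne? You have a terminal triple bond: C3 bears one hydrogen, and C4 is bonded to the furan ring, at a ring carbon that has no bond to the ring oxygen.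

Which atoms meet? Look at the two ends of each partner. C5 meets C3, and N1 meets C4: C5-C3 forms, and N1-C4 forms, in the same step. C5-N2 drops to a single bond, and the triple bond C3-C4 is drawn double in the product.

What is new in the product, then? You get a five-membered ring, closed through N1, N2, C5, C3 and C4, in which neither nitrogen carries a formal charge. C4 now bears both N1 and the furan ring on its double bond, and C5 is a ring methylene between N2 and C3.

Gas phase, electronic energies, barriers from the separated molecules; the geometries come from B3LYP-D3(BJ)/def2-SVP. Between B3LYP/def2-SVP and B3LYP-D3(BJ)/def2-SVP this step's barrier moves by -10.0 kcal/mol: from 12.8 kcal/mol to 2.8 kcal/mol. Eight of ten of the 392 steps of its class computed alike show a move between -10.1 kcal/mol and -7.3 kcal/mol, with a median of -8.6 kcal/mol: this step lies inside that span. The barrier at B3LYP-D3(BJ)/def2-SVP of a next step computed alike is estimated by its barrier at B3LYP/def2-SVP with the class's median added, give or take 1.5 kcal/mol: in the class itself that held for eight of ten or more of the steps. If nothing is added, this step's barrier at B3LYP/def2-SVP is 10.0 kcal/mol off the one at B3LYP-D3(BJ)/def2-SVP; the median puts the sum at 4.2 kcal/mol, a distance of 1.4 kcal/mol: within the allowance. This step belongs to the 392 steps counted.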